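What does it cost to tie a carbene carbon to an aldehyde carbon, and how much of the carbon-oxygen double bond stands at the saddle point?

The step as drawn: `c1(cc2c(OCCO2)cc1)-c1ccccc1[CH:3]=[O:7].C1CCC2N1[C:4]N(N=2)c1ccccc1.CO>>c1ccc(-[n+]2[c:4]([C@@H:3](c3ccccc3-c3cc4c(OCCO4)cc3)[O-:7])n3c(CCC3)n2)cc1.CO`.

The step is an addition of an N-heterocyclic carbene to an aldehyde, with methanol beside the oxygen.

Begin with what the drawing itself settles. In the substrate, C3 is the aldehyde carbon, double-bonded to O7 and joined to a benzene ring; the neighbouring ring carbon carries a second benzene ring, which is fused to a six-membered ring with two oxygens. In the phenyltriazolylidene, C4 sits in a five-membered ring between two nitrogens. One of them bears the phenyl group; the other belongs to a second five-membered ring, fused on. C3-C4 forms, and O7-C3 becomes a single bond. In the product O7 carries a negative formal charge and the phenyl-bearing nitrogen a positive one. The methanol is drawn the same on both sides.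

Two things have to be known about the saddle point: how long is the new bond there, and what bond orders do C3-C4 and O7-C3 show?

GFN2-xTB supplied the Wiberg bond orders. The transition state has a C3-C4 distance of 1.99 Å in the transition state, with a C3-C4 bond order of 0.43. And the carbon-oxygen bond? The same structure carries an O7-C3 bond order of 1.51. Set beside these is C3-C4 measuring 1.53 Å in the path's last minimum.

What does the barrier come to? Numbers mean gas-phase free energy (298 K, 1 atm, low modes treated after Grimme), measured from the starting minimum; in that minimum the molecules form one complex. A neural network potential named OrbMol v2 yielded both energies and geometries. The potential approximates ωB97M-V/def2-TZVPD. The electronic energies were corrected by a small network taught on like steps at the potential's target DFT level. The computation returns a 10.0 kcal/mol barrier. The barrier counts from one arrangement and conformer of the partners, and a lower one may exist.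

And where does the step finish? The computed balance is a reaction energy that comes to -4.4 kcal/mol from one end of the path to the other, where the products stay together as one complex. The drawing leaves out a hydrogen bond from a hydroxyl hydrogen of the methanol to O7, present at all three points. The correction enters the electronic energy only, and the thermal terms are the potential's own.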